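In `C[C:5](C)(/[CH:7]=[CH:8]/c1ccc(Cl)cc1)[O:1][C:3]#[N:9]>>C[C:5](C)=[CH:7][C@@H:8](c1ccc(Cl)cc1)[N:9]=[C:3]=[O:1]`, C5 carries two methyl groups and is joined to O1 and C7. O1 bears the cyano carbon C3, which is triply bonded to N9. C8 shares the double bond with C7 and carries the chlorophenyl ring.

N9-C8 forms and O1-C5 breaks. C3-O1 rises to a double bond, C5-C7 rises to a double bond, C7-C8 drops to a single bond and N9-C3 drops to a double bond. The reacting atoms form a ring of six atoms at the transition state. The step drawn here, read from left to right, is a [3,3]-sigmatropic rearrangement of an allylic cyanate or thiocyanate to an isocyanate or isothiocyanate.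

What should this shift cost, and what should it release? The forecaster pictured a pericyclic event with no charges or radicals. It reasoned that a linear cyanate unit would reorganize easily into a linear isocyanate unit. The two methyl groups on C5 should weaken O1-C5. Partial positive character at C8 should spread into the aryl ring, and that should lower the barrier. The chlorine should temper this slightly. The forecaster argued that the isocyanate group would be much more stable than the cyanate group. It reasoned that losing the conjugation between alkene and aryl ring would trim that gain. It concluded that such offsets would not come close to cancelling the gain.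

How high is the climb, then? Unless the sentence names something else, read every energy as electronic energy at ωB97M-V/def2-TZVP on geometries from B3LYP-D3(BJ)/def2-SVP in the gas phase and every barrier as measured from the reactant at its lowest located minimum. The calculation gives a barrier of 14.8 kcal/mol at ωB97M-V/def2-TZVP//B3LYP-D3(BJ)/def2-SVP in the gas phase, in electronic energy, above the reactant at its lowest located minimum. The blind forecast of 20.0 kcal/mol for the barrier in electronic energy above the reactant at its lowest located minimum at ωB97M-V/def2-TZVP//B3LYP-D3(BJ)/def2-SVP in the gas phase was 5.2 kcal/mol too high.

What happens to that figure as the kind of energy changes? Zero-point energy brings a barrier of 13.6 kcal/mol at ωB97M-V/def2-TZVP//B3LYP-D3(BJ)/def2-SVP in the gas phase, in electronic energy with zero-point energy, above the reactant at its lowest located minimum. The enthalpy of activation is the enthalpy of the transition state minus that of the reactant, with zero-point and thermal vibrational energy included. Enthalpy brings a barrier of 13.6 kcal/mol at ωB97M-V/def2-TZVP//B3LYP-D3(BJ)/def2-SVP in the gas phase, in enthalpy, above the reactant at its lowest located minimum. Free energy in its harmonic form gives a barrier of 14.3 kcal/mol at ωB97M-V/def2-TZVP//B3LYP-D3(BJ)/def2-SVP in the gas phase, in free energy (harmonic, 1 atm), above the reactant at its lowest located minimum. The treatment of the low modes gives a barrier of 13.8 kcal/mol at ωB97M-V/def2-TZVP//B3LYP-D3(BJ)/def2-SVP in the gas phase, in free energy (low modes after Grimme, 1 atm), above the reactant at its lowest located minimum. The other standard state gives a barrier of 14.3 kcal/mol at ωB97M-V/def2-TZVP//B3LYP-D3(BJ)/def2-SVP in the gas phase, in free energy (harmonic, 1 M), above the reactant at its lowest located minimum and a barrier of 13.8 kcal/mol at ωB97M-V/def2-TZVP//B3LYP-D3(BJ)/def2-SVP in the gas phase, in free energy (low modes after Grimme, 1 M), above the reactant at its lowest located minimum.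

How far does the method move the same saddle point? Level after level on the same structures (the saddle point and the minima on both sides, from B3LYP-D3(BJ)/def2-SVP), the barrier in electronic energy above the reactant at its lowest located minimum in the gas phase reads 8.7 kcal/mol at B3LYP-D3(BJ)/def2-SVP, 16.7 kcal/mol at M06-2X/6-311+G(d,p), 19.2 kcal/mol at M06-2X/6-31G(d), 10.5 kcal/mol at PBE0-D3(BJ)/def2-TZVP and 14.8 kcal/mol at ωB97M-V/def2-TZVP. The shifts can also be taken one at a time. With B3LYP-D3(BJ)/def2-SVP as the reference, M06-2X/6-311+G(d,p)//B3LYP-D3(BJ)/def2-SVP gives a barrier, counted from the reactant at its lowest located minimum, that is 8.0 kcal/mol higher, in electronic energy in the gas phase. Likewise, with B3LYP-D3(BJ)/def2-SVP as the reference, M06-2X/6-31G(d)//B3LYP-D3(BJ)/def2-SVP gives a barrier, counted from the reactant at its lowest located minimum, that is 10.5 kcal/mol higher, in electronic energy in the gas phase. And with B3LYP-D3(BJ)/def2-SVP as the reference, PBE0-D3(BJ)/def2-TZVP//B3LYP-D3(BJ)/def2-SVP gives a barrier, counted from the reactant at its lowest located minimum, that is 1.8 kcal/mol higher, in electronic energy in the gas phase.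

Where does the step lead? The path ends at a reaction energy of -20.7 kcal/mol at ωB97M-V/def2-TZVP//B3LYP-D3(BJ)/def2-SVP in the gas phase, in electronic energy, between the minima at the two ends of the path. Reactant and product show a reaction energy of -20.7 kcal/mol at ωB97M-V/def2-TZVP//B3LYP-D3(BJ)/def2-SVP in the gas phase, in electronic energy, between the reactant and the product, each at its lowest located minimum. The same structures show a reaction energy of -24.2 kcal/mol at B3LYP-D3(BJ)/def2-SVP in the gas phase, in electronic energy, between the minima at the two ends of the path. The blind forecast of -22.0 kcal/mol for the reaction energy in electronic energy between the reactant and the product, each at its lowest located minimum at ωB97M-V/def2-TZVP//B3LYP-D3(BJ)/def2-SVP in the gas phase was 1.3 kcal/mol too low, which counts as a hit.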